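`C[C@@H:5]1[CH:8]=[C:9](c2ccccc2)[CH2:4][C:2](=O)[O:7]1`

A methyl group sits on C5 and a phenyl group on C9 in the reaction `C[C@@H:5]1[CH:8]=[C:9](c2ccccc2)[CH2:4][C:2](=O)[O:7]1>>C/[CH:5]=[CH:8]/[C:9](c1ccccc1)=[CH2:4].O=[C:2]=[O:7]`. C5 also carries one hydrogen and is bonded to C8 and to the ring oxygen O7. Its four neighbours are all different, so it is a stereocentre as drawn. C8 carries one hydrogen and is joined to C9 by the ring's carbon-carbon double bond. C4 is a methylene group between C9 and the carbonyl carbon C2. C2 bears the carbonyl oxygen and is bonded to O7, so the ester group lies within the ring.

As drawn, from left to right, this step is a retro-hetero-Diels-Alder loss of carbon dioxide from a 3,6-dihydro-2-pyranone to a diene.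

What does the ring consist of? Going round it from the oxygen gives O7, C2, C4, C9, C8, C5 and back to O7: six atoms, five of them carbon and one oxygen. The phenyl group stands on the alkene carbon next to C4, and the methyl group stands on the saturated carbon next to O7.

Which bonds are lost? Two bonds break: C4-C2 and C5-O7. Between them they cut the unit of C2 and O7 out of the ring. No bond forms between atoms that were unbonded in the reactant, and every other change is a change of order along bonds already present.

What becomes of the four carbons left behind? C4-C9 rises to a double bond, and C8-C5 rises to a double bond. C9-C8 drops to a single bond. The chain from C4 through C9 and C8 to C5 is then the diene `[CH2:4]=[C:9](/[CH:8]=[CH:5]/C)c1ccccc1`. It has a methylene end at C4, the phenyl group on C9 and the methyl group on C5. The stereocentre at C5 is gone.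

What becomes of the unit that leaves? O7-C2 rises to a double bond. C2 then carries two doubly bonded oxygens, which is carbon dioxide, `O=C=O`.

One molecule goes in and two come out. No hydrogen moves, and the methyl and phenyl groups stay on the carbons that bear them in the reactant.

Counted from the minimum at the reactant end of the path, the energies are electronic, at B3LYP-D3(BJ)/def2-SVP in the gas phase; how far a bond has come is measured by the share made of its change in Wiberg bond order from end to end of the path. This step's barrier is 31.4 kcal/mol and its reaction energy +0.4 kcal/mol. At the saddle point C4-C2 measures 1.69 Å (bond order 0.70) and C5-O7 measures 2.25 Å (bond order 0.24). At the saddle point the two breaking bonds have come 50% of their way on the mean; its class, 409 steps computed alike, has a median of 53%, with eight of ten from 50% to 56%: this step lies at the lower edge of that span. These steps split at their median reaction energy, -0.4 kcal/mol: the half with the lower reaction energies has its saddle points at a median of 53%, the other half at 54%: in this class the two halves do not part clearly; this step is of the half with the higher reaction energies. Three classes computed alike, in the order of their median reaction energies, each with that median and with the median of how far the bonds have come at its saddle points: 46 steps of the kind a 1,3-dipolar cycloaddition of a nitrile ylide to an alkyne: -91.5 kcal/mol, 16%; 165 steps of the kind a hetero-Diels-Alder reaction of a heterodiene with an alkene: -29.0 kcal/mol, 35%; this step's own class, 409 steps: -0.4 kcal/mol, 53%. Of every 100 steps of this step's class 0 have the bond in C4-C2's place further along at the saddle point, 100 the one in C5-O7's place, and in 0 the two are level or no call can be made; in this step C5-O7 is the further along.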